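Look at the two partners as drawn, and start with what sits on the reacting atoms. In `[CH2:6]=[C:2](C)C`, C2 carries two methyl groups, and C6 is the methylene end of the double bond. In `C=[N:3][N:5](C)C`, N5 carries two methyl groups and is joined by a single bond to N3, and N3 is doubly bonded to a methylene carbon. Here is the reaction you are going to follow: `C[C:2](C)=[CH2:6].C=[N:3][N:5](C)C>>C=[N:3][CH2:6][C:2](C)(C)[N:5](C)C`.

Which bonds change? N5-C2 forms, N3-C6 forms, N5-N3 breaks, and C2-C6 drops to a single bond. At the transition state, N5, C2, C6 and N3 make up a ring of four atoms.

What would you expect from these structures alone? Let us take the reasoning of a forecaster who had no numbers. The forecaster reasoned that a four-center event of this kind would be no smooth pericyclic process. It judged the synchronous form forbidden. It expected a strongly asynchronous path and a high barrier.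

Which bond should move first? The forecaster reasoned that N5 would engage C2 first. It thought the lone pair on N5 the most available one, and it thought C2 the alkene carbon best able to bear a partial positive charge. The two methyl groups on C2 should stabilise that charge. The forecaster pictured pi density pushed onto C6. It expected N5-N3 to give way only after N5-C2 had got going. It reasoned that N3 would be a poor electrophile, and that this would hold the second event back. The saddle point should sit about midway, with N5-C2 largely made and N5-N3 stretched but unbroken. The forecaster concluded that the bond formation at C2 and the displacement at N3 would be separated in time. It therefore expected a path that reads as two stages.

Now to the calculation, and two conventions for what comes next. Throughout, energies are given in electronic energy at B3LYP-D3(BJ)/def2-SVP in the gas phase, unless something else is named, and a barrier is counted from the complex of the two partners. Likewise, by bond order is meant the Wiberg bond order in the IAO basis, by charge the IAO charge.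

Walk along the path with your eye on three contacts: the new N5-C2, the new N3-C6 and the old N5-N3. Where do these atoms stand near the start of the stretch? 2% into the stretch of the path in which the bonds change, the electronic energy at B3LYP-D3(BJ)/def2-SVP in the gas phase stands at 26.9 kcal/mol above the complex of the two partners; N5-C2 is 2.37 Å long (bond order 0.05), N3-C6 is 2.63 Å long (0.01), N5-N3 is 1.39 Å long (1.05).

Next, go to the top of the climb. Where does the transition state lie? The transition state comes at 57% of the stretch of the path in which the bonds change. What do the three bonds look like there? 57% into the stretch of the path in which the bonds change, the electronic energy at B3LYP-D3(BJ)/def2-SVP in the gas phase stands at 76.6 kcal/mol above the complex of the two partners; N5-C2 is 1.61 Å long (bond order 0.79), N3-C6 is 1.97 Å long (0.53), N5-N3 is 1.53 Å long (0.86). Now set them side by side. At the transition state, N5-C2 is further along than N3-C6, and at the transition state, N5-N3 is less advanced than N3-C6.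

How high is this summit? It comes out as a barrier of 76.6 kcal/mol in electronic energy above the complex of the two partners at B3LYP-D3(BJ)/def2-SVP in the gas phase. Alongside it stands a barrier of 76.6 kcal/mol in electronic energy above the complex of the two partners at ωB97M-V/def2-TZVP//B3LYP-D3(BJ)/def2-SVP in the gas phase. The blind forecast of 47.0 kcal/mol for the barrier in electronic energy above the complex of the two partners at B3LYP-D3(BJ)/def2-SVP in the gas phase was 29.6 kcal/mol too low. On the place of the saddle, the blind forecast that the transition state would be central holds: judged by how far the bond changes have come, the transition state is central.

Do the bonds change together or one after the other? N5-C2 reaches half of its change at 40% of the stretch of the path in which the bonds change, N3-C6 reaches half of its change at 56% of that stretch, and N5-N3 reaches half of its change at 70% of that stretch. The blind forecast that N5-C2 would change before N5-N3 along the path holds: along the path N5-N3 lags behind N5-C2. As for the form of the whole path, the forecast that the path would run in two stages does not hold: the path has a single stage.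

Now cross to the other side of the saddle and look at the same three contacts once more. 99% into the stretch of the path in which the bonds change, the electronic energy at B3LYP-D3(BJ)/def2-SVP in the gas phase stands at 16.8 kcal/mol above the complex of the two partners; N5-C2 is 1.47 Å long (bond order 0.95), N3-C6 is 1.51 Å long (1.00), N5-N3 is 2.05 Å long (0.12). The point at 99% of that stretch is not the path's end: its energy stands 35.9 kcal/mol above the minimum at the product end of the path. The calculation gives a reaction energy of -19.1 kcal/mol in electronic energy between the minima at the two ends of the path at B3LYP-D3(BJ)/def2-SVP in the gas phase.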